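`CCOC(=O)C/[C:4]([CH2:3]C(=O)OCC)=[O+:8]/[O-:1]>>CCOC(=O)C/[C:4](=[CH:3]\C(=O)OCC)[O:8][OH:1]`

`O=CC/[C:4]([CH2:3]C=O)=[O+:8]/[O-:1]>>O=CC/[C:4](=[CH:3]\C=O)[O:8][OH:1]`

The two reactions drawn here belong to one class: read from left to right, each is a 1,4-shift of a hydrogen from the syn alkyl group of a carbonyl oxide to its end oxygen.

The single change: wherever the ethoxycarbonyl member carries an ethoxycarbonyl group, the formyl member carries a formyl group. Everything else in the two drawings is shared. Each reactant is a carbonyl oxide: C4 is double-bonded to O8, which bears the positive formal charge, and O8 is singly bonded to the end oxygen O1, which bears the negative one. C4 has two carbon arms, each a methylene carbon with one of the varied groups attached. C3 is the methylene carbon of one arm, and H3 is one of its two hydrogens.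

The bond changes are the same in both reactions. H3-O1 forms and H3-C3 breaks, in the same step; C3-C4 rises to a double bond and C4-O8 drops to a single bond. O1 and O8 stay joined.

The varied group on C3 sits directly on a reacting atom, the carbon that gives up H3. Its twin stands on the other arm, on the methylene carbon next to C4, and that carbon has no bond drawn as changing. Each product has no formal charges: it is an alkene with C3 and C4 as the double-bonded carbons, with a hydroperoxide group attached to C4 through O8, the former H3 on O1, and the varied group still on C3.

The zero of both barriers is the reactant at its lowest located minimum; the numbers compared are electronic energies in the gas phase; the geometries come from B3LYP-D3(BJ)/def2-SVP for both levels; no lower barrier is named where the two lie within 1.0 kcal/mol.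

The ethoxycarbonyl member's barrier stands at 11.8 kcal/mol and the formyl member's at 9.9 kcal/mol at B3LYP-D3(BJ)/def2-SVP: the two lie 1.9 kcal/mol apart, and the formyl member has the lower barrier.

The ethoxycarbonyl member comes to a barrier of 12.0 kcal/mol at ωB97M-V/def2-TZVP, the formyl member to one of 11.6 kcal/mol: the two lie 0.4 kcal/mol apart, too close to call.

With the change of level the ethoxycarbonyl member's barrier moves by +0.2 kcal/mol and the formyl member's by +1.7 kcal/mol; the gap, the formyl member's barrier less the ethoxycarbonyl member's, goes from -1.9 kcal/mol to -0.4 kcal/mol: a move of 1.5 kcal/mol.

With 82 pairs of 38 reactions of this class counted, by size, the median move is 0.4 kcal/mol for a barrier and 0.7 kcal/mol for a gap, and eight gaps of ten move by 1.2 kcal/mol or less; 54 of the pairs have a gap that is called at B3LYP-D3(BJ)/def2-SVP: at ωB97M-V/def2-TZVP the order is kept in 50 of these, turned round in none and too close to call in 4; this pair is one of those counted.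

As for a further pair of this class, the gap at ωB97M-V/def2-TZVP is estimated as the gap at B3LYP-D3(BJ)/def2-SVP, plus or minus 1.2 kcal/mol in eight cases of ten; a single barrier moves no further here than a gap: 0.4 kcal/mol in the median against 0.7 kcal/mol; these numbers are on the change of level alone, not on how true either level is.

This pair's gap moves by 1.5 kcal/mol, beyond the allowance of 1.2 kcal/mol; and the order that is called at B3LYP-D3(BJ)/def2-SVP cannot be called at ωB97M-V/def2-TZVP.

How often such an estimate holds was counted on some computed cases of the class; for further cases it may hold less often.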